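`C[C:6]([CH:9]=[CH2:8])=[CH2:4].O=[N+]([O-])[C:3]#[C:2]C(F)(F)F`

Two bonds have to be made, C8-C2 and C4-C3, and none has to be broken outright, in the reaction `C[C:6]([CH:9]=[CH2:8])=[CH2:4].O=[N+]([O-])[C:3]#[C:2]C(F)(F)F>>C[C:6]1=[CH:9][CH2:8][C:2](C(F)(F)F)=[C:3]([N+](=O)[O-])[CH2:4]1`. As drawn, from left to right, this step is a Diels-Alder reaction with an alkyne as the dienophile. The diene is isoprene, `[CH2:8]=[CH:9][C:6](=[CH2:4])C`, whose four-carbon chain runs C4, C6, C9, C8: the terminal methylene carbons C4 and C8 are the ends that react, C6 carries the methyl group, and C9 carries one hydrogen. The dienophile, `O=[N+]([O-])[C:3]#[C:2]C(F)(F)F`, is an alkyne with one substituent on each carbon: C3 holds the nitro group, drawn with a positive nitrogen and a negative oxygen, and C2 holds the trifluoromethyl group. Within the diene, C6-C4 and C8-C9 each drop to a single bond, and C9-C6 rises to a double bond. The C2-C3 triple bond becomes a double bond. The new ring of `C[C:6]1=[CH:9][CH2:8][C:2](C(F)(F)F)=[C:3]([N+](=O)[O-])[CH2:4]1` has six carbons, and C4 and C8 are now its methylene carbons. On geometries from B3LYP-D3(BJ)/def2-SVP throughout: electronic energies in the gas phase, with barriers from the separated molecules. At B3LYP-D3(BJ)/def2-SVP this step's barrier is 2.8 kcal/mol, at ωB97M-V/def2-TZVP 8.1 kcal/mol: a move by +5.3 kcal/mol. In its class 377 steps are computed alike, median move +6.2 kcal/mol; between +4.8 kcal/mol and +8.3 kcal/mol fall eight of ten moves: this step lies inside that span. For a next step computed alike, put the ωB97M-V/def2-TZVP barrier at the B3LYP-D3(BJ)/def2-SVP barrier plus the class's median, allowance 2.1 kcal/mol: eight of ten or more of the steps counted came within the allowance. Left as it stands, this step's 2.8 kcal/mol at B3LYP-D3(BJ)/def2-SVP lies 5.3 kcal/mol from its barrier at ωB97M-V/def2-TZVP; the class's median added gives a sum of 9.0 kcal/mol, 0.9 kcal/mol away: within the allowance. The 377 steps counted include this step.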